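I have one pair of starting structures and two ways to join them. Here they are with their atoms labelled: `c1cc([C:5]#[N+:2][S-:4])ccc1C1CC1` and `C[CH:6]=[CH2:1]`. In the one molecule, C5, N2 and S4 stand in a row, with a formal plus on N2 and a formal minus on S4. C5 carries a benzene ring, and that ring carries a cyclopropyl group. In the other molecule, C6 and C1 share a double bond. C6 carries the methyl group, and C1 is the methylene end.

So the row has two ends, and the double bond has two carbons. That gives the fork. On the substituted carbon at carbon path, C5-C6 forms and S4-C1 forms, and the product is `C[C@H:6]1[CH2:1][S:4][N:2]=[C:5]1c1ccc(C2CC2)cc1`. On the substituted carbon at sulfur path, C5-C1 forms and S4-C6 forms, and the product is `C[C@@H]1CC(c2ccc(C3CC3)cc2)=NS1`.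

I count what the two paths share. Two bonds form in each. No bond breaks as drawn in either. C6-C1 drops to a single bond in both. C5-N2 is drawn as a triple bond in the starting structure and as a double bond in each product. Each product is a five-membered ring with sulfur bonded to nitrogen. The difference lies in where the methyl group ends up. In the one product it stands on the ring carbon bonded to C5. In the other it stands on the ring carbon bonded to sulfur. The benzene ring and the cyclopropyl group stay as drawn throughout.

I need a yardstick for bonds and atoms, and I fix it now: charges are IAO charges and bond orders are Wiberg bond orders in the IAO basis, at B3LYP-D3(BJ)/def2-SVP.

My questions are plain. How far has each new bond come at each transition state? How high is each barrier? Which path does the calculation favour, and by how much? What differs between the two transition states, atom by atom? And how do the two products compare in energy?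

I walk the substituted carbon at carbon path now, watching its two new bonds. C5-C6 has made 29% of its change in bond order at the transition state of the substituted carbon at carbon path, and S4-C1 has made 28% of its change in bond order. I write that down and turn to the height of this saddle point. The convention comes here: unless something else is named, an energy here is an electronic energy at ωB97M-V/def2-TZVP on geometries from B3LYP-D3(BJ)/def2-SVP in the gas phase, and a barrier is counted from the separated molecules. For this path I find a barrier on the substituted carbon at carbon path of 6.6 kcal/mol in electronic energy above the separated molecules at B3LYP-D3(BJ)/def2-SVP in the gas phase.

Now I take the other branch, where C5 and S4 have swapped their carbons. C5-C1 has made 29% of its change in bond order at the transition state of the substituted carbon at sulfur path, and S4-C6 has made 24% of its change in bond order. Its height comes next, and I read a barrier on the substituted carbon at sulfur path of 5.3 kcal/mol in electronic energy above the separated molecules at B3LYP-D3(BJ)/def2-SVP in the gas phase.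

Both branches are walked. Which one does the calculation put in front? The substituted carbon at sulfur path is favoured over the substituted carbon at carbon path, of the paths computed. On the gap, going from the substituted carbon at carbon path to the substituted carbon at sulfur path lowers the barrier in electronic energy above the separated molecules at ωB97M-V/def2-TZVP//B3LYP-D3(BJ)/def2-SVP in the gas phase by 1.1 kcal/mol, from 11.0 kcal/mol to 9.9 kcal/mol.

Now I set the two transition states side by side, atom by atom. I begin at the carbon end of the row. The charge on C5 at the transition state of the substituted carbon at carbon path, 0.10 e, and that at the transition state of the substituted carbon at sulfur path, 0.11 e, are about the same. I move to the sulfur end. The charge on S4 at the transition state of the substituted carbon at carbon path, 0.04 e, is more positive than that at the transition state of the substituted carbon at sulfur path, 0.00 e.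

The two carbons of the old double bond remain, and I take the methyl-bearing carbon and then the methylene end. I read -0.15 e on C6 at the transition state of the substituted carbon at carbon path and -0.28 e on C1. In the same order, the swapped branch shows -0.10 e on C6 at the transition state of the substituted carbon at sulfur path and -0.32 e on C1.

Where do these saddle points stand along their paths? The transition state is early in both paths.

One question is left, and it concerns the two rings at the end of the paths. The reaction energy in electronic energy between the separate, relaxed molecules of the two sides at ωB97M-V/def2-TZVP//B3LYP-D3(BJ)/def2-SVP in the gas phase on the substituted carbon at carbon path, -51.0 kcal/mol, and that on the substituted carbon at sulfur path, -51.8 kcal/mol, are about the same.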